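`O[CH:6](O)[OH:9].C[C:1](O)=[O:2]`

I start with the ring. Six atoms carry the whole event: C6, H6, C1, O2, H9, O9, and back to C6. I trace it on the labelled reaction, `O[CH:6](O)[OH:9].C[C:1](O)=[O:2]>>O[C:6](O)=[O:9].C[CH:1](O)[OH:2]`.

One molecule is `O[CH:6](O)[OH:9]`. Its carbon C6 holds three hydroxyl groups and the hydrogen H6. One of those hydroxyl groups is O9 with H9 on it. The other molecule is `C[C:1](=[O:2])O`. Its carboxyl carbon C1 is double-bonded to O2 and also holds a methyl group and a hydroxyl group.

Now the products. One product is `[O:9]=[C:6](O)O`. The other product is `C[CH:1](O)[OH:2]`. In the second one, the former H6 sits on C1 and the former H9 sits on O2. Two hydrogens cross the ring, one on each side.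

I list the bonds. C6-H6 breaks. H6-C1 forms. O9-H9 breaks. H9-O2 forms. C6-O9 rises to a double bond. C1-O2 drops to a single bond. That closes the books on the drawn structures.

What is open? Where do the four bonds to hydrogen stand at the reactant end of the path? Where on the path does the transition state lie? How high is it? Do the two hydrogens travel as a pair, or one and then the other? Where do the atoms stand at the product end?

I need conventions. For the words I use on bonds, by bond order is meant the Wiberg bond order in the IAO basis, by charge the IAO charge. For the numbers on height, energies are given in electronic energy at B3LYP-D3(BJ)/def2-SVP in the gas phase, unless something else is named, and a barrier is counted from the complex of the two partners.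

I go to the reactant end and look at each hydrogen and its two neighbours in the ring. The calculation gives that at 2% of the stretch of the path in which the bonds change the electronic energy at B3LYP-D3(BJ)/def2-SVP in the gas phase is 29.4 kcal/mol above the complex of the two partners, with H6-C1 at 1.75 Å (bond order 0.08), H9-O2 at 1.54 Å (0.14), C6-H6 at 1.10 Å (0.84), O9-H9 at 0.98 Å (0.72).

Next I look for the top. The calculation places it: the transition state comes at 38% of the stretch of the path in which the bonds change. I want all four bonds to hydrogen there, side by side. The calculation gives that at 38% of the stretch of the path in which the bonds change the electronic energy at B3LYP-D3(BJ)/def2-SVP in the gas phase is 46.2 kcal/mol above the complex of the two partners, with H6-C1 at 1.38 Å (bond order 0.42), H9-O2 at 1.18 Å (0.45), C6-H6 at 1.33 Å (0.48), O9-H9 at 1.21 Å (0.42).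

How does that position read in terms of bond change? According to the calculation, judged by how far the bond changes have come, the transition state is central.

Now the question of the pair. I take the carbon-side hydrogen and the oxygen-side hydrogen by the bonds they leave: at the transition state, C6-H6 and O9-H9 are about equally far along. Then the bonds they make: H9-O2 and H6-C1 are about equally far along at the transition state. As for the shape of the whole journey, the calculation finds that the path runs in one stage.

The height is next. The calculation gives a 46.2 kcal/mol barrier in electronic energy above the complex of the two partners at B3LYP-D3(BJ)/def2-SVP in the gas phase. On the same geometries it also gives a 49.7 kcal/mol barrier in electronic energy above the complex of the two partners at ωB97M-V/def2-TZVP//B3LYP-D3(BJ)/def2-SVP in the gas phase.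

One stop is left. I move to the product end and check where H6 and H9 have settled. The calculation gives that at 97% of the stretch of the path in which the bonds change the electronic energy at B3LYP-D3(BJ)/def2-SVP in the gas phase is 20.5 kcal/mol above the complex of the two partners, with H6-C1 at 1.10 Å (bond order 0.88), H9-O2 at 0.97 Å (0.77), C6-H6 at 1.86 Å (0.04), O9-H9 at 1.67 Å (0.10).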